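`CC(=O)c1ccccc1-[n:5]1[n:7][n:8][c:3](C)[n:2]1`

The five-membered ring of the reactant carries a methyl group on C3 and a benzene ring on N5, and that benzene ring bears an acetyl group at the position next to the one joined to N5. The reaction as drawn is `CC(=O)c1ccccc1-[n:5]1[n:7][n:8][c:3](C)[n:2]1>>CC(=O)c1ccccc1[N-:5][N+:2]#[C:3]C.[N:7]#[N:8]`. As drawn, from left to right, this step is a loss of dinitrogen from a 2-substituted tetrazole to a nitrile imine. The reactant, `CC(=O)c1ccccc1-[n:5]1[n:7][n:8][c:3](C)[n:2]1`, is a single molecule with no formal charges, and its ring holds four nitrogen atoms and one carbon atom, C3. Read round the ring, the atoms stand in the order N5, N7, N8, C3, N2. Two ring bonds break in this step, N5-N7 and C3-N8, and they lie on either side of the pair N7 and N8. That pair leaves as a separate molecule, the dinitrogen `[N:7]#[N:8]`, in which N7-N8 is drawn as a triple bond. The other product, `C[C:3]#[N+:2][N-:5]c1ccccc1C(C)=O`, is an open-chain nitrile imine, and the five-membered ring is gone from it. Its C3-N2 bond is also drawn as a triple bond. The product side holds no bond between atoms that were unbonded in the reactant. N2 bears a positive formal charge and N5 a negative one, on adjacent atoms. With the loss of N7, N5 is bonded to two atoms, and with the loss of N8, C3 is bonded to two atoms as well.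

Both reaction energies are taken between the separate, relaxed molecules of the two sides, the reactant side's energy being taken off the product side's; in this class one molecule becomes two; the geometries, the harmonic frequencies and the energies all come from one level, B3LYP-D3(BJ)/def2-SVP in the gas phase; free energies are for ideal gases at 298.15 K, each species at 1 atm. The correction of this step is -15.5 kcal/mol: its reaction energy is 15.6 kcal/mol in electronic energy and 0.1 kcal/mol in free energy. By itself the entropy term is -12.7 kcal/mol: each of the two products has translation and rotation of its own, where the one reactant had a single share; the rest of the correction, -2.8 kcal/mol, is zero-point energy and thermal enthalpy. Across all classes, over 8,144 computed steps in which one molecule becomes two (none larger than 24 non-hydrogen atoms), the median of the corrections is -15.1 kcal/mol and four in five fall between -17.1 kcal/mol and -13.3 kcal/mol; a step of an unknown class can go by this: take 15.1 kcal/mol off its electronic reaction energy, give or take 2.0 kcal/mol. The margin is too narrow for some kinds of splitting, though, which take off about 18 kcal/mol. Set apart as this class, 274 counted steps show a median correction of -16.5 kcal/mol, with -17.2 kcal/mol to -15.7 kcal/mol for four in five; this step lies over that range. On a further step of the class the estimate of the reaction energy in free energy is its electronic reaction energy less 16.5 kcal/mol, give or take 0.8 kcal/mol (how far that range reaches from its median); both margins are on the correction between the two kinds of energy, neither on the level's own error. On this step, by the count of molecules alone, 15.6 kcal/mol less 15.1 kcal/mol gives 0.5 kcal/mol, 0.4 kcal/mol from the computed 0.1 kcal/mol: inside the count's margin of 2.0 kcal/mol. By the class's median, 15.6 kcal/mol less 16.5 kcal/mol, the estimate for this step is -0.9 kcal/mol: a gap of 1.0 kcal/mol to the computed 0.1 kcal/mol, outside the class's margin of 0.8 kcal/mol; the nearer estimate is the coarser one.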